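The ring of atoms in which the bonds change can be read off the drawn reaction, `C[Si](C)(C)[C:2]1=[CH:3]C[CH:6]=[CH:1]1.FC[CH:4]=[O:5]>>C[Si](C)(C)[C:2]1=[CH:1][C@H:6]2C[C@@H:3]1[C@@H:4](CF)[O:5]2`. As drawn, from left to right, this step is a hetero-Diels-Alder reaction of a diene with a heterodienophile.

Six atoms make up that ring: C3, C2, C1 and C6 from the diene, C4 and O5 from the carbonyl group of its partner. The diene is a ring of five carbon atoms. Its trimethylsilyl group stands on C2, and a methylene carbon links C3 and C6, the two ends of the diene. In the partner, a fluoromethyl group stands on C4. C3-C4 forms between one end of the diene and the carbonyl carbon, and C6-O5 forms between the other end and the oxygen. C2-C1 rises to a double bond, C3-C2 drops to a single bond, C1-C6 drops to a single bond, and C4-O5 drops to a single bond. The transition state of this path is endo.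

How high is the barrier of this step? From which starting point is it counted? What becomes of the number on the same geometries at other levels, and what becomes of it in a continuum solvent?

Unless something else is named, an energy here is an electronic energy at ωB97M-V/def2-TZVP on geometries from B3LYP-D3(BJ)/def2-SVP in the gas phase and a barrier is counted from the separated molecules. The step carries a barrier of 15.2 kcal/mol at ωB97M-V/def2-TZVP//B3LYP-D3(BJ)/def2-SVP in the gas phase, in electronic energy, above the separated molecules.

A complex of the two partners stands at the reactant end of the path, and this minimum is a starting point of its own. From there the calculation gives a barrier of 21.5 kcal/mol at ωB97M-V/def2-TZVP//B3LYP-D3(BJ)/def2-SVP in the gas phase, in electronic energy, above the complex of the two partners. How far apart do the two zeros lie? Counted from the complex of the two partners the barrier in electronic energy at B3LYP-D3(BJ)/def2-SVP in the gas phase is 10.5 kcal/mol higher than counted from the separated molecules. The depth of the complex is no sharp number here: in a double-zeta basis close partners borrow each other's basis functions, and that lowers both the complex and the transition state by a few kcal/mol against the separated molecules.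

Next comes the level of theory. Level after level on the same structures (the saddle point and the minima on both sides, from B3LYP-D3(BJ)/def2-SVP), the barrier in electronic energy above the separated molecules in the gas phase reads 9.1 kcal/mol at B3LYP-D3(BJ)/def2-SVP, 7.9 kcal/mol at B3LYP-D3(BJ)/6-31G(d), 15.3 kcal/mol at B3LYP-D3(BJ)/def2-TZVP and 15.2 kcal/mol at ωB97M-V/def2-TZVP. Against the level of the geometries, from B3LYP-D3(BJ)/def2-SVP to B3LYP-D3(BJ)/6-31G(d)//B3LYP-D3(BJ)/def2-SVP the barrier, counted from the separated molecules, falls by 1.2 kcal/mol; both barriers are in electronic energy in the gas phase. Against the same reference, from B3LYP-D3(BJ)/def2-SVP to B3LYP-D3(BJ)/def2-TZVP//B3LYP-D3(BJ)/def2-SVP the barrier, counted from the separated molecules, rises by 6.2 kcal/mol; both barriers are in electronic energy in the gas phase.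

The medium comes last, with two continuum models for each of two solvents. For the model named here, the barrier, counted from the separated molecules, moves by 0.7 kcal/mol on the way from the gas phase into a conductor-like polarizable continuum model of toluene, at B3LYP-D3(BJ)/def2-SVP, in electronic energy: the two values count as about the same. Next, the barrier, counted from the separated molecules, rises by 1.5 kcal/mol on the way from the gas phase into the SMD (solvation model based on density) continuum model of toluene, at B3LYP-D3(BJ)/def2-SVP, in electronic energy. Turning to the other solvent, the barrier, counted from the separated molecules, rises by 1.2 kcal/mol on the way from the gas phase into a conductor-like polarizable continuum model of acetonitrile, at B3LYP-D3(BJ)/def2-SVP, in electronic energy, and the barrier, counted from the separated molecules, rises by 2.0 kcal/mol on the way from the gas phase into the SMD (solvation model based on density) continuum model of acetonitrile, at B3LYP-D3(BJ)/def2-SVP, in electronic energy.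

Where does the step lead? At the end of the path stands `C[Si](C)(C)[C:2]1=[CH:1][C@H:6]2C[C@@H:3]1[C@@H:4](CF)[O:5]2`. C3 and C6 are its bridgeheads, linked by three bridges: C2 and C1, C4 and O5, and the methylene carbon. The step shows a -6.2 kcal/mol reaction energy at B3LYP-D3(BJ)/def2-SVP in the gas phase, in electronic energy, between the minima at the two ends of the path. The path closes with a -10.3 kcal/mol reaction energy at ωB97M-V/def2-TZVP//B3LYP-D3(BJ)/def2-SVP in the gas phase, in electronic energy, between the minima at the two ends of the path.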